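`Cl[C:5]([CH:9]=[C:6]=[O:1])=[O:8].C[Si](C)(C)[C:4]#[CH:10]>>C[Si](C)(C)[c:4]1[o:8][c:5](Cl)[cH:9][c:6](=[O:1])[cH:10]1`

`C[C:5](=[O:8])[CH:9]=[C:6]=[O:1].C[Si](C)(C)[C:4]#[CH:10]>>C[Si](C)(C)[c:4]1[o:8][c:5](C)[cH:9][c:6](=[O:1])[cH:10]1`

The pair shown is made of two reactions of a single class: each time, from left to right as drawn, a [4+2] cycloaddition of an alpha-oxoketene with an alkyne to a 4H-pyran-4-one.

The chloro member and the methyl member start from the same alkyne, with a trimethylsilyl group on C4 and the open end at C10. The partner on the left-hand side is an alpha-oxoketene in each: the carbonyl carbon C5, double-bonded to O8, is joined through C9 to the ketene carbon C6, which carries O1. The right-hand side of each reaction is a single molecule, a six-membered ring of O8, C5, C9, C6, C10 and C4, with O1 on C6 outside the ring. Two new bonds close that ring: O8-C4 and C6-C10. No bond is gone outright, but others change as drawn. O8-C5 drops to a single bond, C9-C6 drops to a single bond, and C5-C9 rises to a double bond. C4-C10, a triple bond on the left, is a double bond on the right. The one change from member to member is the group on C5: the chloro member has a chlorine atom there, the methyl member a methyl group. On the left-hand side that group is on the carbonyl carbon, next to O8, one end of a new bond. On the right-hand side it is on the ring carbon between O8 and C9, and C5 is itself an atom whose bonds change.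

Lower means further towards the negative; at 1.0 kcal/mol or less apart, two reaction energies are too close to call; what is compared throughout is the reaction energy at B3LYP-D3(BJ)/def2-SVP in the gas phase; neither kind of energy has structures of its own: structures and harmonic frequencies are those of B3LYP-D3(BJ)/def2-SVP; both reaction energies are defined alike: the difference between the separate, relaxed molecules of the two sides, with the left-hand side subtracted; the conditions behind a free energy are an ideal gas at 1 atm for each molecule, and 298.15 K; two molecules end as one in both reactions: translation and rotation are given up for vibration, a loss of entropy that the free energy counts and the electronic energy does not.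

In electronic energy the chloro member shows a reaction energy of -44.6 kcal/mol, the methyl member one of -56.6 kcal/mol; the two differ by 12.0 kcal/mol, with the methyl member the lower.

The chloro member has a reaction energy of -26.7 kcal/mol in free energy, the methyl member one of -38.0 kcal/mol: a difference of 11.3 kcal/mol, and the methyl member lies lower.

On paper, the methyl member's reaction forwards and the chloro member's backwards add up to an exchange, whose energy is the methyl member's reaction energy less the chloro member's.

From electronic energy to free energy, +17.9 kcal/mol is the shift of the chloro member's reaction energy and +18.6 kcal/mol that of the methyl member's: the difference goes from -12.0 kcal/mol to -11.3 kcal/mol, a change of 0.7 kcal/mol.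

In this class, where 335 pairs of 231 reactions are counted, the median shift of a reaction energy is 18.8 kcal/mol in size, the median change of a difference 0.5 kcal/mol; eight in ten differences change by 1.1 kcal/mol or less; a lower member is named in electronic energy in 218 pairs; in free energy that member stays lower in 202, gives way in none, and the call is too close in 16; this pair is one of the pairs counted for the class.

If a pair is a new one of this class, estimate the difference in free energy by the one in electronic energy; eight times out of ten the two lie within 1.1 kcal/mol; the ranking is kept in 202 of 218 ranked pairs; a difference changes by 0.5 kcal/mol in the median, a reaction energy on its own shifts by 18.8 kcal/mol: at least twice as much; the counts compare one setting with the other and give no verdict on the harmonic treatment.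

The rule, applied to this pair, misses by 0.7 kcal/mol, within the 1.1 kcal/mol allowed; in electronic energy as in free energy, the lower reaction energy belongs to the methyl member.

How often such an estimate holds was counted on some computed cases of the class; for further cases it may hold less often.

On the same geometries the more reliable ωB97M-V/def2-TZVP gives electronic reaction energies of -39.3 kcal/mol for the chloro member and -49.1 kcal/mol for the methyl member.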